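Trust the drawing for connectivity and for nothing else: `COC[C:4]#[N+:7][CH-:10][C:8](C)=[C:9](C)[CH3:5]>>COC/[CH:4]=[N:7]/[CH:10]=[C:8](/C)[C:9](C)=[CH2:5]`. C4, the nitrile carbon, carries a methoxymethyl group and is joined by a triple bond to N7, which bears the positive charge. N7 is bonded to C10, the carbon drawn with the negative charge. C10 has one hydrogen of its own and is bonded to C8. C8 carries a methyl group and is double-bonded to C9. C9 carries another methyl group and also C5, a methyl carbon, and H5 is one of the hydrogens on C5.

As drawn, from left to right, this step is a [1,6] shift of hydrogen from a methyl group, cis to the dipole on the far carbon of the vinyl group, to the nitrile carbon of a C-vinyl nitrile ylide, giving a 2-azatriene.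

Read the chain atom by atom: C5, C9, C8, C10, N7, C4. H5 must cross between the two ends of those six atoms. One bond forms, H5-C4, and one breaks, H5-C5. The drawing moves double bonds as well: C5-C9 rises to a double bond, C8-C10 rises to a double bond, C9-C8 drops to a single bond, and C4-N7 drops from a triple to a double bond. The drawing says which atoms are linked and which links change. Distances and energies lie beyond it and come from the calculation.

Two conventions apply from here on. Energies are given in electronic energy at B3LYP-D3(BJ)/def2-SVP in the gas phase and a barrier is counted from the minimum at the reactant end of the path, unless something else is named. Bond orders are Wiberg bond orders in the IAO basis.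

How far does H5 stand from C4, and what bond order does H5-C5 carry? The point at 2% of the stretch of the path in which the bonds change has an electronic energy at B3LYP-D3(BJ)/def2-SVP in the gas phase of 4.4 kcal/mol above the minimum at the reactant end of the path, with 2.06 Å for H5-C4 (bond order 0.05), 1.12 Å for H5-C5 (0.89).

Where on that stretch does the transition state lie? The transition state is reached at 50% of the stretch of the path in which the bonds change.

How high does it stand? The calculation arrives at a barrier that comes to 9.6 kcal/mol above the minimum at the reactant end of the path, in electronic energy at B3LYP-D3(BJ)/def2-SVP in the gas phase. Beside it stands a barrier that comes to 13.7 kcal/mol above the minimum at the reactant end of the path, in electronic energy at ωB97M-V/def2-TZVP//B3LYP-D3(BJ)/def2-SVP in the gas phase.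

Is this transition state early, central or late? Early or late is judged here by the bond orders: on average the two forming and breaking bonds have come 42% of their way at the transition state (early under 40%, late over 60%), which makes it central; the place on the way, in per cent of the stretch, is a second measure.

Is there an intermediate to look for between the two ends? The path has a single stage.

And what do H5-C4 and H5-C5 show on the other side of the transition state? The point at 94% of the stretch of the path in which the bonds change has an electronic energy at B3LYP-D3(BJ)/def2-SVP in the gas phase of 5.0 kcal/mol below the minimum at the reactant end of the path, with 1.11 Å for H5-C4 (bond order 0.86), 2.01 Å for H5-C5 (0.05).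

The point at 94% of that stretch is not the path's end: its energy stands 13.5 kcal/mol above the minimum at the product end of the path. The step comes out at a reaction energy of -18.5 kcal/mol between the minima at the two ends of the path, in electronic energy at B3LYP-D3(BJ)/def2-SVP in the gas phase.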